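In the reaction `CO[Si:8]OC.COc1cccc([SiH3:3])c1>>COc1cccc([SiH2:3][SiH:8](OC)OC)c1`, the bonds to be made are Si8-Si3 and Si8-H3, and the bond to be broken is Si3-H3. The step drawn here, read from left to right, is an insertion of a silylene into the Si-H bond of a hydrosilane. One partner is `CO[Si:8]OC`, in which Si8 carries two methoxy groups and no hydrogen atom. The other partner is `COc1cccc([SiH3:3])c1`, in which Si3 carries three hydrogen atoms and a benzene ring, and the ring bears a methoxy group in the meta position to Si3. One of those three hydrogen atoms is H3. In the drawn product, `COc1cccc([SiH2:3][SiH:8](OC)OC)c1`, the former H3 is bonded to Si8, and the new Si8-Si3 bond joins the two silicon atoms into a chain. Si3 keeps its ring and its other two hydrogen atoms, and Si8 keeps both methoxy groups. Si8 thus goes from two neighbours to four, while Si3 has four neighbours on both sides of the arrow. The three bonds that change involve three atoms alone: Si8, Si3 and H3. The two new bonds meet at Si8.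

To follow this step along its path, two conventions are needed. In what follows, energies are given in electronic energy at B3LYP-D3(BJ)/def2-SVP in the gas phase and a barrier is counted from the complex of the two partners, unless something else is named. Likewise, by bond order is meant the Wiberg bond order in the IAO basis, by charge the IAO charge. The path runs in one stage. The atoms to look at are Si8, Si3 and H3. 1% of the way along the stretch of the path in which the bonds change, the electronic energy at B3LYP-D3(BJ)/def2-SVP in the gas phase lies 9.1 kcal/mol above the complex of the two partners; Si8-Si3 measures 3.24 Å (bond order 0.07), Si8-H3 measures 2.61 Å (0.04), Si3-H3 measures 1.49 Å (0.92).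

Where does the transition state lie? The transition state lies at 67% of the stretch of the path in which the bonds change. How high does the energy stand there? The calculation finds a barrier that comes to 34.5 kcal/mol above the complex of the two partners, in electronic energy at B3LYP-D3(BJ)/def2-SVP in the gas phase, and beside it stands a barrier that comes to 30.6 kcal/mol above the complex of the two partners, in electronic energy at ωB97M-V/def2-TZVP//B3LYP-D3(BJ)/def2-SVP in the gas phase. How far have the bond changes come at the transition state? Judged by how far the bond changes have come at the transition state, 61% on average (under 40% early, over 60% late), the transition state is late; the per cent of the stretch says where it lies on the way, which is another measure. For the two bonds that meet at Si8, at the transition state, Si8-Si3 is further along than Si8-H3. The atoms Si8, Si3 and H3 are again the ones to look at. 67% of the way along the stretch of the path in which the bonds change, the electronic energy at B3LYP-D3(BJ)/def2-SVP in the gas phase lies 34.5 kcal/mol above the complex of the two partners; Si8-Si3 measures 2.41 Å (bond order 0.66), Si8-H3 measures 1.84 Å (0.46), Si3-H3 measures 1.69 Å (0.41). From the point at 67% of that stretch the energy has 51.4 kcal/mol yet to fall to the minimum at the product end of the path. In the calculation, the step has a reaction energy that comes to -16.9 kcal/mol between the minima at the two ends of the path, in electronic energy at B3LYP-D3(BJ)/def2-SVP in the gas phase.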